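How high is the barrier for this step? We start at the board with the drawing of a chlorobenzyl dichlorochromanone and its iridium partner.

`Clc1ccc(C[C@H]2COc3cc(Cl)cc(Cl)c3[C:4]2=[O:5])cc1.[IrH+:6]<-1<-2<-3<-4<-5(<-[cH]6[cH]4[cH-]3[cH]2[cH]61)[O:7]CC[NH:1]5C>>Clc1ccc(C[C@H]2COc3cc(Cl)cc(Cl)c3[C@H:4]2[OH:5])cc1.[Ir+:6]<-1<-2<-3<-45(<-[cH]6[cH]1[cH-]4[cH]3[cH]62)[N:1](CC[O:7]5)C`

The step is the reduction of a carbonyl group by an iridium hydride and the amine bound beside it. Arrows mark ligand atoms that lend electrons to the metal, and arrows from neighbouring carbons stand for one side-on hold. The energies and structures rest on a neural network potential named OrbMol v2. We read the metal first, and we write its neighbours down one by one. At the start Ir6 bears cyclopentadienyl and an amino alkoxide. Ir6 carries H6, and a five-membered ring runs through Ir6, O7 and N1, where N1 also bears a methyl group and H1. The charges drawn on the metal and on its ring cancel, and the complex is neutral. Now we take the organic partner, where a six-membered ring holds a ring oxygen and the carbonyl carbon C4. That ring is fused to a benzene ring bearing two chlorines, and a chlorobenzyl group sits on the carbon bonded to C4. The two drawn molecules lie together as a single complex at the start and at the end. The aromatic ring on C4 points away from the ring ligand of Ir6, and the opposite arrangement was not computed. By the drawing, C4-H6 and O5-H1 form while Ir6-H6 and N1-H1 break.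

The forecaster had the drawing, the kind of step, the method and a note on the starting form, but no number. The forecaster took H6 to be strongly hydridic, with the ring ligand and O7 both giving electrons to iridium, and took H1 to be acidified by the coordination of N1. It pictured a concerted outer-sphere pair, with O5 accepting a hydrogen bond from H1 as C4 approached H6, and it supposed that this contact already stabilised the starting minimum. The chlorines on the fused ring seemed to make C4 more electrophilic, while the ortho chlorine twisted the aryl ring somewhat and weakened its conjugation. The benzyl-bearing neighbour added some bulk, and the aryl ring, turned from the ring ligand, avoided the worst contact but gave up any attraction to it, which left a modest barrier in the forecaster's mind. The forecaster expected hydride transfer to lead and the proton to follow asynchronously, with the new bond to H6 still long at the saddle point. The strong new bonds to hydrogen seemed nearly balanced by the unsaturated amido centre left behind, which nitrogen donation and a lingering hydrogen bond from the alcohol helped to stabilise, and it settled on a slightly downhill step.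

We turn to the energies. OrbMol v2 approximates ωB97M-V/def2-TZVPD, and a small network taught at this level on like steps corrected its electronic energies. Zero-point energy is left out of the electronic energies, and a hydrogen moves in this step. Numbers mean gas-phase electronic energy, measured from the starting minimum. We write up a 25.4 kcal/mol barrier. A single arrangement and conformer of the partners was followed, and a lower one is not ruled out. The guess of 9.0 kcal/mol for the barrier came out 16.4 kcal/mol too low. The second minimum sits 7.6 kcal/mol above the first. On end minus start the forecaster offered -2.0 kcal/mol, which is 9.6 kcal/mol too low.

Now we trace the moving hydrogens along the path, point by point. We begin at the metal. At the outset Ir6-H6 is 1.59 Å, at the top 2.06 Å. The guess for Ir6-H6 at the saddle point, 1.72 Å, was 0.34 Å too short. The hydride still bridges metal and carbon at the transition state, nearer to carbon, while the proton is on the move. We move to C4. C4-H6 is 1.22 Å at the top and 1.10 Å at the finish. The guess for C4-H6 at the saddle, 1.52 Å, came out 0.30 Å too long. O5-C4 runs from 1.22 Å at the outset to 1.32 Å at the top and to 1.42 Å at the finish. Next we sketch the angles at the two hydrogens. At the top the angle Ir6-H6-C4 comes to 148°. The angle N1-H1-O5 measures 167° at the top. We keep the chelate ring in view as well. Ir6-N1 measures 2.10 Å at the top, against 2.14 Å at the outset and 1.94 Å at the finish. Ir6-O7 is 2.04 Å at the outset, 1.96 Å at the top and 1.96 Å at the finish. We finish with H1, following it from N1 to O5. N1-H1 moves from 1.02 Å at the outset to 1.12 Å at the top. O5-H1 is 0.97 Å at the finish. The saddle-point length of O5-H1 is left out, as the method fixes it less well.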